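How far does the barrier of this step depend on the level of theory we pick?

Let us start from the bonds to be made and broken, which you can read off the labels of `COc1ccccc1[C:3]#[N+:4][CH-:2][C:5](C#N)=[CH2:6]>>COc1ccccc1[C:3]1=[N:4][CH:2]=[C:5](C#N)[CH2:6]1`. C3-C6 forms, and the drawing has no bond that breaks outright. Around that new bond the multiple bonds rearrange: C3-N4 goes from triple to double, C2-C5 rises to a double bond, and C5-C6 drops to a single bond. The formal plus on N4 and the formal minus on C2 of the reactant are gone in the product, where C3, N4, C2, C5 and C6 make up a ring of five atoms. The cyano group stays on C5, and the methoxyphenyl group stays on C3. As drawn, from left to right, this step is a 1,5-electrocyclisation of a C-vinyl nitrile ylide.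

The saddle point and the minima on both sides were optimised at B3LYP-D3(BJ)/def2-SVP, in the gas phase. Two further levels, PBE0-D3(BJ)/def2-SVP and ωB97M-V/def2-TZVP, are single points on those same geometries. That leaves three questions. How far does each of the two further levels shift the barrier to closing C3-C6? How high is that barrier at each level? And what energy separates the two ends of the step?

A word on the convention comes in here: unless something else is named, barriers are counted from the reactant at its lowest located minimum and given in electronic energy, in the gas phase, at B3LYP-D3(BJ)/def2-SVP.

You asked about the differences, so I will take those up ahead of the barriers, one level at a time. For the level named next after the geometry's own, in electronic energy in the gas phase, the change from B3LYP-D3(BJ)/def2-SVP to PBE0-D3(BJ)/def2-SVP//B3LYP-D3(BJ)/def2-SVP moves the barrier, counted from the reactant at its lowest located minimum, by 0.9 kcal/mol: the two values count as about the same. For the remaining one, in electronic energy in the gas phase, the change from B3LYP-D3(BJ)/def2-SVP to ωB97M-V/def2-TZVP//B3LYP-D3(BJ)/def2-SVP lowers the barrier, counted from the reactant at its lowest located minimum, by 3.2 kcal/mol.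

Now for the barriers themselves, with the geometry's own level at the head of the list. On the geometries optimised at B3LYP-D3(BJ)/def2-SVP, the saddle point's and those of the minima on both sides, the barrier in electronic energy above the reactant at its lowest located minimum in the gas phase comes to 13.4 kcal/mol at B3LYP-D3(BJ)/def2-SVP, 12.5 kcal/mol at PBE0-D3(BJ)/def2-SVP and 10.2 kcal/mol at ωB97M-V/def2-TZVP.

The last question sets the product `COc1ccccc1C1=NC=C(C#N)C1` against the reactant `C=C(C#N)[CH-][N+]#Cc1ccccc1OC`. The calculation arrives at a reaction energy of -45.0 kcal/mol between the reactant and the product, each at its lowest located minimum, in electronic energy at B3LYP-D3(BJ)/def2-SVP in the gas phase. Next stands a reaction energy of -51.9 kcal/mol between the reactant and the product, each at its lowest located minimum, in electronic energy at PBE0-D3(BJ)/def2-SVP//B3LYP-D3(BJ)/def2-SVP in the gas phase. Last comes a reaction energy of -52.7 kcal/mol between the reactant and the product, each at its lowest located minimum, in electronic energy at ωB97M-V/def2-TZVP//B3LYP-D3(BJ)/def2-SVP in the gas phase.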